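Which bonds change between the labelled atoms in `c1coc([C:5](=[O:3])[SiH3:4])n1>>c1coc([C:5][O:3][SiH3:4])n1`, what sits at those atoms, and what barrier does the step have? Si4-O3 has to be made and Si4-C5 has to be broken. C5-O3 drops to a single bond. As drawn, from left to right, this step is a 1,2-shift of silicon from carbon to oxygen in an acylsilane. The reactant is an oxazole, a five-membered ring of three carbons, one oxygen and one nitrogen, and the ring carbon between oxygen and nitrogen carries C5. In the reactant C5 has three partners: that ring carbon, O3 through a double bond, and Si4, which bears three hydrogens. In the product C5 has two partners, the ring carbon and O3, with no hydrogen and no formal charge: it is a carbene carbon. O3 is terminal in the reactant and stands between C5 and Si4 in the product. No structure was relaxed in a solvent model: each such model acts on the gas-phase geometries as they are; the zero of every barrier is the reactant at its lowest located minimum; barriers are told in electronic energy, at B3LYP-D3(BJ)/def2-SVP. In the gas phase this step's barrier is 39.4 kcal/mol; in a conductor-like polarizable continuum model of toluene it is 39.3 kcal/mol; that makes a shift of -0.1 kcal/mol. Looking at all 105 counted steps of this class, this change of medium moves the barrier by +0.5 kcal/mol in the median; +0.1 kcal/mol to +0.9 kcal/mol covers eight of ten steps; this step is one of the counted; it lies below that span. Should a further step of the class come up, the barrier in the conductor-like model of toluene is estimated as the one in the gas phase plus 0.5 kcal/mol; the margin that goes with the estimate is 0.4 kcal/mol, the farthest that the span runs from its median; no error of a continuum model is in that margin, only the spread of the shift; more than half of the median shift is margin here (0.4 kcal/mol of 0.5 kcal/mol): the direction carries to a further step, the size much less so. This step's barrier by the rule is 39.4 kcal/mol plus 0.5 kcal/mol, which is 39.9 kcal/mol; computed in the conductor-like model of toluene, the barrier is 39.3 kcal/mol, a distance of 0.6 kcal/mol, outside the margin; without the 0.5 kcal/mol of the rule the gap is 0.1 kcal/mol, the smaller of the two: here the 0.5 kcal/mol takes the estimate further off.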